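Here is what the forecaster saw on the board, and you see the same: `COC(=O)O[C:2]1=[C:8](C)[CH2:9][S@@:4](=O)[O:5][CH2:7]1>>COC(=O)O[C:2]([C:8](C)=[CH2:9])=[CH2:7].O=[S:4]=[O:5]`. The forecaster thought that this ring should be only weakly held together. As drawn, from left to right, this step is a retro-hetero-Diels-Alder loss of sulfur dioxide from a sultine to a diene.

Before going on with that thought, read the drawing with me. Which atoms make up the ring? There are six of them: C2, C8, C9, S4, O5 and C7, with a double bond between C2 and C8. C2 carries the carbonate oxygen and C8 carries a methyl group. C7 and C9 are both methylene carbons; C7 is bound to O5 and C9 is bound to S4. S4 also carries a second oxygen, drawn double to sulfur. What has to change on the way to the products, the open chain `[CH2:9]=[C:8](C)[C:2](=[CH2:7])OC(=O)OC` and the small molecule `O=[S:4]=[O:5]`? C9-S4 and C7-O5 break. C9-C8 and C2-C7 each rise to a double bond, and C8-C2 drops to a single bond. O5-S4 rises to a double bond as well. The two methylene carbons become the ends of the diene.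

How high should the climb be? The forecaster reasoned that the carbonate oxygen and the methyl group should make the diene electron-rich. It reasoned that sulfur dioxide would be a strongly electrophilic partner for such a diene. The forecaster expected the gain of conjugation in the diene to favour the unravelling as well. The forecaster concluded that those arguments should keep the barrier down.

What about the two breaking bonds? The forecaster pictured C9-S4 as a long, weak bond. It reasoned that sulfur should carry the growing negative character well, so C9-S4 should stretch a long way. The forecaster thought that C7-O5 should stretch less, and that the carbonate oxygen should stabilise positive character on C7, though that second idea is probably mistaken: the oxygen sits on the middle carbon of the C7-C2-C8 allyl unit, where it cannot share that charge by resonance. And the look of the transition state? The forecaster judged that both bonds should stand roughly midway between bonded and broken, so the transition state should be central.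

Now you can turn to the calculation. Before any energy comes up, note that here the level is ωB97M-V/def2-TZVP//B3LYP-D3(BJ)/def2-SVP in the gas phase, energies are told in electronic energy with zero-point energy and a barrier is measured from the reactant at its lowest located minimum, save where something else is named. How high is the climb, then? The calculation gives a 24.3 kcal/mol barrier at ωB97M-V/def2-TZVP//B3LYP-D3(BJ)/def2-SVP in the gas phase, in electronic energy with zero-point energy, above the reactant at its lowest located minimum. The blind forecast of 19.0 kcal/mol for the barrier in electronic energy with zero-point energy above the reactant at its lowest located minimum at ωB97M-V/def2-TZVP//B3LYP-D3(BJ)/def2-SVP in the gas phase turned out 5.3 kcal/mol too low.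

What is the energy balance of the whole step? It comes to a 6.4 kcal/mol reaction energy at ωB97M-V/def2-TZVP//B3LYP-D3(BJ)/def2-SVP in the gas phase, in electronic energy with zero-point energy, between the separate, relaxed molecules of the two sides.

Let us go through the geometry, one bond at a time. Start with the sulfur-carbon bond, which runs from a C9-S4 distance of 1.90 Å at the reactant end of the path to a C9-S4 distance of 2.31 Å at the transition state. The forecast of 2.45 Å for C9-S4 turned out 0.14 Å too long, which counts as a hit. Now take the carbon-oxygen bond, which runs from a C7-O5 distance of 1.44 Å at the reactant end of the path to a C7-O5 distance of 1.96 Å at the transition state. The forecast of 2.05 Å for C7-O5 turned out 0.09 Å too long, which counts as a hit. But C7-O5 has lengthened more than C9-S4 has, so the guess that it would stretch less did not hold.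

What motion carries the molecule over the saddle point? The optimised structure has a single imaginary frequency of 376i cm-1. In that mode, C9-S4 makes up 25% of the stretching of the two breaking bonds in the imaginary mode, and C7-O5 makes up 75% of the stretching of the two breaking bonds in the imaginary mode. How many stages does the path have? The path has a single stage, and along the path C7-O5 and C9-S4 change together.

How far have the bonds come at the saddle point? For that question you need bond orders, and charges are IAO charges and bond orders are Wiberg bond orders in the IAO basis, at B3LYP-D3(BJ)/def2-SVP. Look at the two bonds that break: the bond order of C9-S4 at the transition state, 0.41, and that of C7-O5, 0.40, are about the same. In the carbon frame of the diene you find a bond order of 1.39 for C9-C8 at the transition state, a bond order of 1.38 for C2-C7 and a bond order of 1.35 for C8-C2. On the sulfur side the computed structure has a bond order of 1.11 for O5-S4. Now put the breaking bonds on a scale: C9-S4 stands at 53% of its change in bond order, and C7-O5 stands at 57% of its change in bond order. On average the two breaking bonds stand at 55% of their change in bond order. The blind forecast that the transition state would be central holds: the saddle point is central.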